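`C/[CH:2]=[CH:1]/[CH:9]=[CH2:6].O=C1OC[CH:3]=[CH:8]1>>C[C@@H:2]1[CH:1]=[CH:9][CH2:6][C@H:3]2COC(=O)[C@@H:8]12`

`Cl/[CH:2]=[CH:1]/[CH:9]=[CH2:6].O=C1OC[CH:3]=[CH:8]1>>O=C1OC[C@H:3]2[CH2:6][CH:9]=[CH:1][C@H:2](Cl)[C@@H:8]12`

Each of the two reactions drawn here, read from left to right, is a Diels-Alder reaction.

Same in both the methyl member and the chloro member: the partner with the lone alkene, a five-membered lactone whose ring holds the ring oxygen, a carbonyl carbon, a methylene carbon and the double bond C3-C8. C8 is the alkene carbon bonded to the carbonyl carbon, C3 the one bonded to the methylene carbon. The other partner has the same skeleton in both: a four-carbon diene running C2, C1, C9, C6, with double bonds C1-C2 and C6-C9 joined by the single bond C9-C1, and C6 an unsubstituted methylene end. Two bonds form: C6-C3 and C2-C8. No two atoms come apart; C1-C2, C6-C9 and C3-C8 each drops to a single bond, and C9-C1 rises to a double bond. The one change sits on C2, itself an atom that gains a new bond: a methyl group in the methyl member, a chlorine atom in the chloro member. Each product is a six-membered carbocycle of C2, C1, C9, C6, C3 and C8, with its double bond at C9-C1, fused through C3-C8 to the intact lactone; C2 carries the methyl group or the chlorine atom and is bonded to the ring-fusion atom C8.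

Each structure is optimised at B3LYP-D3(BJ)/def2-SVP, and the harmonic frequencies are computed on it at the same level; a barrier means, for both members, the height above the separated molecules; the level and the medium stay the same throughout: B3LYP-D3(BJ)/def2-SVP, in the gas phase; a gap is called only where it is larger than 1.0 kcal/mol; the free energies are for 298.15 K, each molecule taken as an ideal gas at 1 atm; from two separated molecules a barrier in free energy also counts the free motion that is lost when the two move as one at the saddle point, which the electronic energy leaves out.

The methyl member's barrier stands at 11.8 kcal/mol and the chloro member's at 14.6 kcal/mol in electronic energy: the two lie 2.8 kcal/mol apart, and the methyl member has the lower barrier.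

For the methyl member the barrier in free energy is 27.4 kcal/mol, for the chloro member it is 29.8 kcal/mol; the gap is 2.4 kcal/mol, and the lower barrier is the methyl member's.

The change from electronic energy to free energy moves the methyl member's barrier by +15.6 kcal/mol and the chloro member's by +15.2 kcal/mol; the gap between the two, counted as the chloro member's barrier less the methyl member's, changes from +2.8 kcal/mol to +2.4 kcal/mol, by 0.4 kcal/mol.

Among 3,505 counted pairs that 3,749 reactions of the class form, 15.0 kcal/mol is the median size of a barrier's move and 0.3 kcal/mol that of a gap's; eight of ten gaps move by 0.7 kcal/mol or less; 2,051 of the pairs have a gap that is called in electronic energy: in free energy the order is kept in 1,832 of these, turned round in 1 and too close to call in 218; this pair is one of those counted.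

As for a further pair of this class, the gap in electronic energy carries over to free energy as it is, within 0.7 kcal/mol in eight cases of ten; a barrier by itself moves by 15.0 kcal/mol in the median, at least twice as far as a gap (0.3 kcal/mol); these numbers leave aside how near the harmonic treatment comes to the truth.

With 0.4 kcal/mol, the move of this pair's gap lies within the 0.7 kcal/mol that eight of ten keep; and the order stands: the lower barrier is the methyl member's in electronic energy and in free energy.

How often such an estimate holds was counted on some computed cases of the class; for further cases it may hold less often.

Outside that comparison, on the same geometries, the more reliable ωB97M-V/def2-TZVP gives electronic barriers of 19.1 kcal/mol for the methyl member and 21.8 kcal/mol for the chloro member.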